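Which bonds have to be made and broken, named by atom label, in `COC(OC)/[N:1]=[CH:9]/[CH:6]=[N+:4]=[N-:7]>>COC(OC)[n:1]1[cH:9][cH:6][n:4][n:7]1`?

The step drawn here, read from left to right, is a ring closure of an alpha-diazoimine to a 1,2,3-triazole.

Let us take the bonds one at a time. N1-N7 is the new bond: it joins the imine nitrogen N1 to the terminal nitrogen N7 of the diazo group. No bond is broken outright. Three of the existing bonds do change their order when the product is written in a Kekulé form. N1-C9, a double bond in the reactant, drops to a single bond. C9-C6, a single bond in the reactant, rises to a double bond. C6-N4, a double bond in the reactant, drops to a single bond.

Now the two molecules. The reactant is an open chain, with N1, C9, C6, N4 and N7 in a row. C9 and C6 carry one hydrogen each, N4 bears a formal positive charge and N7 a formal negative charge. The product is a neutral five-membered ring made of those same five atoms, with two carbons and three adjacent nitrogens in the order N4, N7, N1. N1 carries a carbon with two methoxy groups and one hydrogen, on both sides of the step. N7, the other end of the new bond, carries no substituent on either side.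

All energies are electronic energies in the gas phase; by reaction energy is meant the difference between the reactant and the product, each at its lowest located minimum; both levels are run on one set of geometries, from B3LYP-D3(BJ)/def2-SVP.

This step's reaction energy is -19.1 kcal/mol at B3LYP-D3(BJ)/def2-SVP and -17.0 kcal/mol at B3LYP-D3(BJ)/def2-TZVP: a shift of +2.1 kcal/mol.

Among the 92 steps counted for this class, shifts run from +1.9 kcal/mol to +2.8 kcal/mol in eight cases of ten, with a median of +2.3 kcal/mol; among those counted, this step lies inside that span.

As to a further step of the class, the class's rule gives that step's reaction energy at B3LYP-D3(BJ)/def2-TZVP as the one at B3LYP-D3(BJ)/def2-SVP plus 2.3 kcal/mol, usually to within 0.5 kcal/mol, as far as that span reaches from the median; the margin tells how well the one level can stand in for the other in this class, not how accurate either is.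

Worked on this step, -19.1 kcal/mol plus 2.3 kcal/mol makes -16.8 kcal/mol; the value computed at B3LYP-D3(BJ)/def2-TZVP is -17.0 kcal/mol; the difference, 0.2 kcal/mol, is inside the margin.

How often such an estimate holds was counted on some computed cases of the class; for further cases it may hold less often.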